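Student: Which bonds have to change in `CC(C)(C)OC(=O)[CH2:5][C:4](=O)[CH:2]=[N+:8]=[N-:9]>>CC(C)(C)OC(=O)[CH2:5][CH:2]=[C:4]=O.[N:8]#[N:9]`?

Tutor: C5-C2 forms, and C5-C4 and C2-N8 break. As drawn, from left to right, this step is a Wolff rearrangement. On the left stands one molecule, a diazo ketone that also carries a tert-butyl ester. Its chain leads from the ester carbonyl carbon to the methylene carbon C5, then to the ketone carbon C4, which has a double bond to oxygen, and then to C2. C2 carries one hydrogen and the diazo group: C2 is double-bonded to N8 and N8 to N9, with a formal positive charge on N8 and a formal negative charge on N9. On the right stand two molecules. One is a ketene that carries the same tert-butyl ester: C5 is bonded to the ester carbonyl carbon and to C2, C2 carries one hydrogen, and C4 has double bonds to C2 and to its oxygen. The other is dinitrogen, with N8 triple-bonded to N9 and no formal charge. C5 passes from C4 to C2, taking its two hydrogens and the ester group with it. C4-C2, a single bond on the left, rises to a double bond. The geometries come from B3LYP-D3(BJ)/def2-SVP and stay the same at both levels; all energies are electronic energies in the gas phase; by reaction energy is meant the difference between the separate, relaxed molecules of the two sides. This step's reaction energy is -22.0 kcal/mol at B3LYP-D3(BJ)/def2-SVP and -26.6 kcal/mol at B3LYP-D3(BJ)/def2-TZVP: a shift of -4.6 kcal/mol. For this class (110 counted steps), the median shift is -5.9 kcal/mol and eight of ten fall between -6.4 kcal/mol and -5.3 kcal/mol; among those counted, this step lies over that span. For a further step of this class, the reaction energy at B3LYP-D3(BJ)/def2-TZVP is estimated as the one at B3LYP-D3(BJ)/def2-SVP less 5.9 kcal/mol, give or take 0.6 kcal/mol, as far as that span reaches from the median; the margin tells how well the one level can stand in for the other in this class, not how accurate either is. On this step: -22.0 kcal/mol less 5.9 kcal/mol gives -27.9 kcal/mol, where B3LYP-D3(BJ)/def2-TZVP gives -26.6 kcal/mol, 1.3 kcal/mol away, outside the margin.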